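Question: how high is the barrier of the step `CCOC(=O)/[CH:4]=[CH:7]/[CH2:2][S@@:8](C)=[O:9]>>CCOC(=O)[C@@H:4]([CH:7]=[CH2:2])[O:9][S:8]C`, and which numbers can claim that name?

On the left, the ester group sits on C4, C4 is doubly bonded to C7, and C7 is joined to the methylene carbon C2, which carries S8. S8 bears a methyl group and the oxygen O9. On the right, O9 stands between C4 and S8, and C2 is a methylene end on C7. So C4-O9 forms, C2-S8 breaks, C4-C7 drops to a single bond, C7-C2 rises to a double bond and S8-O9 drops to a single bond.

As drawn, from left to right, this step is a [2,3]-sigmatropic rearrangement of an allylic sulfoxide or selenoxide (the Mislow-Evans type).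

In the transition state the reacting atoms form a ring of five atoms, and the ester carbonyl group is s-cis to the reacting C4-C7 double bond.

The forecaster mistook C4 for the electrophilic carbon of the unsaturated ester, which is in fact the β carbon C7, and so reasoned that the attack of O9 on C4 should lower the barrier somewhat against a plain allyl sulfoxide. One would expect the product to lie above the reactant, since a sulfoxide should be more stable than its sulfenate isomer. The forecaster argued that the ester would lose its conjugation with the double bond, and that this should add to that cost.

For all that follows, the level is ωB97M-V/def2-TZVP//B3LYP-D3(BJ)/def2-SVP in the gas phase and the energies are given in electronic energy, unless something else is named; a barrier is counted from the reactant at its lowest located minimum. The step has a barrier in electronic energy above the reactant at its lowest located minimum at ωB97M-V/def2-TZVP//B3LYP-D3(BJ)/def2-SVP in the gas phase that comes to 26.6 kcal/mol.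

The blind forecast of 22.0 kcal/mol for the barrier in electronic energy above the reactant at its lowest located minimum at ωB97M-V/def2-TZVP//B3LYP-D3(BJ)/def2-SVP in the gas phase came out 4.6 kcal/mol too low.

The kind of energy comes next. With zero-point energy included, the step has a barrier in electronic energy with zero-point energy above the reactant at its lowest located minimum at ωB97M-V/def2-TZVP//B3LYP-D3(BJ)/def2-SVP in the gas phase that comes to 25.6 kcal/mol. Enthalpy brings a barrier in enthalpy above the reactant at its lowest located minimum at ωB97M-V/def2-TZVP//B3LYP-D3(BJ)/def2-SVP in the gas phase that comes to 25.4 kcal/mol. The harmonic treatment then brings a barrier in free energy (harmonic, 1 atm) above the reactant at its lowest located minimum at ωB97M-V/def2-TZVP//B3LYP-D3(BJ)/def2-SVP in the gas phase that comes to 26.2 kcal/mol.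

For a dissolved species, the standard state of a free energy is the reference concentration at which that free energy is quoted.

The molar standard state gives a barrier in free energy (harmonic, 1 M) above the reactant at its lowest located minimum at ωB97M-V/def2-TZVP//B3LYP-D3(BJ)/def2-SVP in the gas phase that comes to 26.2 kcal/mol. Treating the low modes after Grimme gives a barrier in free energy (low modes after Grimme, 1 atm) above the reactant at its lowest located minimum at ωB97M-V/def2-TZVP//B3LYP-D3(BJ)/def2-SVP in the gas phase that comes to 25.9 kcal/mol. That treatment with the molar standard state gives a barrier in free energy (low modes after Grimme, 1 M) above the reactant at its lowest located minimum at ωB97M-V/def2-TZVP//B3LYP-D3(BJ)/def2-SVP in the gas phase that comes to 25.9 kcal/mol.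

Turning to the level of theory, keeping the structures of the saddle point and of the minima on both sides as B3LYP-D3(BJ)/def2-SVP gave them, the barrier in electronic energy above the reactant at its lowest located minimum in the gas phase is 12.6 kcal/mol at B3LYP-D3(BJ)/def2-SVP, 16.2 kcal/mol at B3LYP/6-31G(d), 20.2 kcal/mol at M06-2X/6-311+G(d,p), 16.5 kcal/mol at PBE0-D3(BJ)/def2-SVP and 26.6 kcal/mol at ωB97M-V/def2-TZVP. Shift by shift, set against B3LYP-D3(BJ)/def2-SVP, B3LYP/6-31G(d)//B3LYP-D3(BJ)/def2-SVP raises the barrier, counted from the reactant at its lowest located minimum, by 3.6 kcal/mol, both in electronic energy in the gas phase. Next, set against B3LYP-D3(BJ)/def2-SVP, PBE0-D3(BJ)/def2-SVP//B3LYP-D3(BJ)/def2-SVP raises the barrier, counted from the reactant at its lowest located minimum, by 3.9 kcal/mol, both in electronic energy in the gas phase. Last, set against B3LYP-D3(BJ)/def2-SVP, M06-2X/6-311+G(d,p)//B3LYP-D3(BJ)/def2-SVP raises the barrier, counted from the reactant at its lowest located minimum, by 7.6 kcal/mol, both in electronic energy in the gas phase.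

The final variation is a continuum medium around the molecules. For one solvent, going from the gas phase to the SMD (solvation model based on density) continuum model of toluene at B3LYP-D3(BJ)/def2-SVP, in electronic energy, raises the barrier, counted from the reactant at its lowest located minimum, by 1.5 kcal/mol, and going from the gas phase to a conductor-like polarizable continuum model of toluene at B3LYP-D3(BJ)/def2-SVP, in electronic energy, raises the barrier, counted from the reactant at its lowest located minimum, by 2.0 kcal/mol. For the other, going from the gas phase to the SMD (solvation model based on density) continuum model of acetonitrile at B3LYP-D3(BJ)/def2-SVP, in electronic energy, raises the barrier, counted from the reactant at its lowest located minimum, by 3.0 kcal/mol, and going from the gas phase to a conductor-like polarizable continuum model of acetonitrile at B3LYP-D3(BJ)/def2-SVP, in electronic energy, raises the barrier, counted from the reactant at its lowest located minimum, by 3.6 kcal/mol.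

What remains is where the step leads. The path ends with a 6.3 kcal/mol reaction energy in electronic energy between the minima at the two ends of the path at ωB97M-V/def2-TZVP//B3LYP-D3(BJ)/def2-SVP in the gas phase. It also carries a -2.5 kcal/mol reaction energy in electronic energy between the minima at the two ends of the path at B3LYP-D3(BJ)/def2-SVP in the gas phase. The two sides show a 4.9 kcal/mol reaction energy in electronic energy between the separate, relaxed molecules of the two sides at ωB97M-V/def2-TZVP//B3LYP-D3(BJ)/def2-SVP in the gas phase.

The blind forecast of 8.0 kcal/mol for the reaction energy in electronic energy between the separate, relaxed molecules of the two sides at ωB97M-V/def2-TZVP//B3LYP-D3(BJ)/def2-SVP in the gas phase came out 3.1 kcal/mol too high.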